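Here at the whiteboard we begin with what the forecaster could see, and what it could not. It had the structures, the bonds that change, the level, the medium and what was asked. It had no number from the calculation. We put up the same starting point: `COC(=O)[CH:6]=[N+:3]=[N-:2].C[C:1](C(=O)C(F)(F)F)=[CH2:4]>>COC(=O)[C@@H:6]1[N:3]=[N:2][C@:1](C)(C(=O)C(F)(F)F)[CH2:4]1`.

The step drawn here, read from left to right, is a 1,3-dipolar cycloaddition of a diazo compound to an alkene.

Partner A is `COC(=O)[CH:6]=[N+:3]=[N-:2]`, which bears N2, N3 and C6, and partner B is `[CH2:4]=[C:1](C)C(=O)C(F)(F)F`, which bears C1 and C4.

Let us read the drawing slowly. C6 carries the ester group and one hydrogen and is bonded to N3, and N3 is bonded to the terminal N2. N3 bears a formal plus charge and N2 a formal minus charge. C1 carries a methyl group and the trifluoroacetyl group and is double-bonded to C4, a methylene end. Across the arrow, C6-C4 forms and N2-C1 forms. C6-N3 drops to a single bond, and C4-C1 drops to a single bond. In the product C6, N3, N2, C1 and C4 make up a five-membered ring, and C1 carries the methyl and trifluoroacetyl groups on that ring.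

Now we retell the forecast. The forecaster reasoned that C6 would be the nucleophilic end of the diazo compound and that N2 would be its electrophilic end. It reasoned that the trifluoroacetyl group would make the unsubstituted terminus C4 the electron-poor site. The forecaster expected C6 to attack C4 while N2 would close onto C1. The forecaster argued that the difference between the two ends of the dipole would make the saddle point noticeably asynchronous. It expected C6-C4 to form first, and N2-C1 would stay long and only partly formed. The forecaster reasoned that the two groups on C1 would delay closure of N2-C1 and push that distance outward.

On the energy, the forecaster judged that the trifluoroacetyl group would be a powerful activator. It expected the ester to dampen the nucleophilicity of C6 slightly. The forecaster mistakenly assumed that the diazo compound would already be geometrically prepared for the addition, when in fact the diazo unit is linear and must bend to react. The forecaster reasoned that the complex of the two partners would be bound and would raise the effective barrier slightly. The forecaster pictured both forming bonds still long relative to the product, with the diazo unit only beginning to bend. The saddle point should therefore lie early on the path.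

We turn to the calculation, and we take the geometry of the saddle point to begin with. The optimised structure has C6-C4 at 2.09 Å at the transition state. The forecast of 2.20 Å for C6-C4 was 0.11 Å too long, which counts as a hit. The nitrogen-carbon contact is next on the board, and there the structure has N2-C1 at 2.46 Å. The forecast of 2.70 Å for N2-C1 was 0.24 Å too long. For scale, the finished ring carries C6-C4 at 1.54 Å at the product end of the path and N2-C1 at 1.53 Å.

Distances alone give us an incomplete account, so we need a second measure. By bond order is meant the Wiberg bond order in the IAO basis, by charge the IAO charge, at B3LYP-D3(BJ)/def2-SVP. The two new bonds appear with C6-C4 with a bond order of 0.44 at the transition state and N2-C1 with a bond order of 0.20. C6-C4 stands at 45% of its change in bond order, and N2-C1 stands at 22% of its change in bond order. On average the two forming bonds stand at 33% of their change in bond order. The blind forecast that the transition state would be early holds: the saddle point is early.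

Let us stay at this point on the path a moment. At the transition state, C6-C4 is further along than N2-C1, and along the path the bonds change in one stage. The bonds already drawn in the partners appear as C6-N3 with a bond order of 1.20 at the transition state, C4-C1 with a bond order of 1.44 and N3-N2 with a bond order of 2.36. Charge crosses between the partners too: partner A has given up 0.18 e of charge at the transition state, and partner B has taken up 0.18 e of charge at the transition state.

That leaves the energies. Unless something else is named, an energy here is an electronic energy with zero-point energy at M06-2X/def2-TZVP on geometries from B3LYP-D3(BJ)/def2-SVP in the gas phase and a barrier is counted from the complex of the two partners. Over the whole step the calculation arrives at a reaction energy of -15.7 kcal/mol at M06-2X/def2-TZVP//B3LYP-D3(BJ)/def2-SVP in the gas phase, in electronic energy with zero-point energy, between the minima at the two ends of the path. Next we split the climb into what each partner pays and what the contact returns. The electronic distortion energy of partner A at B3LYP-D3(BJ)/def2-SVP in the gas phase, 20.1 kcal/mol, is larger than that of partner B, 10.1 kcal/mol. The 20.1 kcal/mol of electronic energy to distort partner A, the 10.1 kcal/mol of electronic energy to distort partner B and the electronic interaction energy of -22.2 kcal/mol between them add up to the barrier of 8.0 kcal/mol in electronic energy above the separated molecules at B3LYP-D3(BJ)/def2-SVP in the gas phase. Finally we go back to the complex and read the climb from there, where the calculation has an 18.9 kcal/mol barrier at M06-2X/def2-TZVP//B3LYP-D3(BJ)/def2-SVP in the gas phase, in electronic energy with zero-point energy, above the complex of the two partners. The blind forecast of 12.0 kcal/mol for the barrier in electronic energy with zero-point energy above the complex of the two partners at M06-2X/def2-TZVP//B3LYP-D3(BJ)/def2-SVP in the gas phase was 6.9 kcal/mol too low.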